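At the reactant end of the path, before any bond has started to change, there are two molecules, and the labels mark the atoms that react: `CC(=O)[N-:1]/[N+:4](C)=[N:3]/C.c1coc([C:9]#[CH:5])c1>>CC(=O)[N:1]1[N:4](C)[N:3](C)[C:9](c2ccco2)=[CH:5]1`.

As drawn, from left to right, this step is a 1,3-dipolar cycloaddition of an azimine to an alkyne.

What does the azimine bring to the reaction? Its reacting part is a chain of three nitrogens in a row: N1, N4 and N3. N1 stands at one end of the chain. It carries a formal negative charge and an acetyl group, joined through the carbonyl carbon. N4 is the middle atom, with a formal positive charge and a methyl group. N3 stands at the other end, double-bonded to N4, and it carries a methyl group of its own. Each nitrogen of the chain therefore has one carbon substituent, and only the one on N1 is a carbonyl group.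

What does the alkyne bring? It is a terminal alkyne, with C9 and C5 joined by the triple bond. C5 carries one hydrogen. C9 carries a furan ring, attached through the ring carbon next to the ring oxygen. The two reacting carbons thus differ in what they bear: a hydrogen on one, a ring on the other.

Which end of the chain meets which carbon? As drawn, N3 meets C9 and N1 meets C5. The nitrogen with the methyl group goes to the carbon with the furan ring, and the nitrogen with the acetyl group goes to the carbon with the hydrogen.

Which bonds change? Two bonds form, N3-C9 and N1-C5, and no bond breaks. N3-N4 drops to a single bond. C9-C5, a triple bond in the alkyne, is a double bond in the product.

What stands at the product end of the path? The product is a single molecule with a new five-membered ring of three nitrogens and two carbons, and it has no formal charges. Going round that ring, the substituents are the acetyl group, a methyl group, a methyl group, the furan ring and a hydrogen. The furan ring itself is drawn unchanged on both sides of the reaction.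

How far a bond has come means the share that it has made of its change in Wiberg bond order between the path's two ends; energies are electronic, at B3LYP-D3(BJ)/def2-SVP, in the gas phase, counted from the complex of the two partners. The step has a barrier of 15.7 kcal/mol and a reaction energy of -55.5 kcal/mol. At the saddle point N3-C9 measures 2.35 Å (bond order 0.24) and N1-C5 measures 2.00 Å (bond order 0.39).

There the two forming bonds have come 29% of their way on the mean; in its class, 158 steps computed alike, the median is 30% and eight of ten lie between 28% and 32%: this step lies at the lower edge of that span, within a point of its end. Cut in two at their median reaction energy, -51.5 kcal/mol, these steps stand so: the more downhill half has its saddle points at a median of 29%, the other half at 30%: within a point of each other: in this class the two halves do not part; this step is of the more downhill half. Beside two other classes computed alike, from the most downhill on, each with its median reaction energy and the median of how far the bonds have come at its saddle points: this step's class, 158 steps: -51.5 kcal/mol, 30%; a hetero-Diels-Alder reaction of a heterodiene with an alkene, 165 steps: -29.0 kcal/mol, 35%; a [1,7]-sigmatropic hydrogen shift, 67 steps: -3.7 kcal/mol, 49%. In this step's class the bonds have come within 2 points of the class's median in eight of ten or more of the steps: so much to allow for on a next step of the class.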